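Both paths start from the same ring and lose the same small molecule. The starting material is `C[C@H:9]1[CH:5]=[C:7](c2cc(F)cc(F)c2)[CH2:4][N:2]=[N:8]1`, a six-membered ring with a nitrogen-nitrogen double bond between N2 and N8 and a carbon-carbon double bond between C5 and C7. C9 carries the methyl group and is a stereocentre, C4 is a methylene, and C7 carries a phenyl ring with two fluorine atoms. What leaves is `N#N`. What stays behind is a chain of four carbons, C9, C5, C7 and C4, a diene with the aryl ring on C7 and the methyl group on C9.

A synthetic chemist reads the bond changes straight off the drawing, and they are the same on both paths. Two ring bonds break, C9-N8 and C4-N2. C9-C5 rises to a double bond, C7-C4 rises to a double bond, and C5-C7 drops to a single bond. N2-N8 becomes the triple bond of the departing nitrogen.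

Same atoms, same bonds, and still two products. The new double bond at C9-C5 has two ways to come out, and each path goes by the name of its alkene. The Z-alkene path is `C[C@H:9]1[CH:5]=[C:7](c2cc(F)cc(F)c2)[CH2:4][N:2]=[N:8]1>>C/[CH:9]=[CH:5]\[C:7](c1cc(F)cc(F)c1)=[CH2:4].[N:2]#[N:8]`, and the E-alkene path is `C[C@H:9]1[CH:5]=[C:7](c2cc(F)cc(F)c2)[CH2:4][N:2]=[N:8]1>>C/[CH:9]=[CH:5]/[C:7](c1cc(F)cc(F)c1)=[CH2:4].[N:2]#[N:8]`. The two equations differ only in the geometry drawn at C9-C5, with the methyl group on one end and the rest of the diene on the other.

Charges are IAO charges and bond orders are Wiberg bond orders in the IAO basis, at B3LYP-D3(BJ)/def2-SVP. With that in hand, three questions are worth asking before anyone plans around this ring. How far has the breaking of C4-N2 gone at each transition state? How high is each barrier above the shared starting ring? And what sets the two transition states apart?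

Follow the Z-alkene path to its saddle point and look at the bond to the methylene carbon: C4-N2 has made 39% of its change in bond order at the Z-alkene transition state. Then do the same on the E-alkene path: C4-N2 has made 33% of its change in bond order at the E-alkene transition state.

Those are bond changes, and a chemist planning a reaction also wants heights. The level is ωB97M-V/def2-TZVP//B3LYP-D3(BJ)/def2-SVP in the gas phase and the energies are given in electronic energy, unless something else is named; a barrier is counted from the reactant at its lowest located minimum. The two paths can now be set side by side. Going from the Z-alkene path to the E-alkene path lowers the barrier in electronic energy above the reactant at its lowest located minimum at ωB97M-V/def2-TZVP//B3LYP-D3(BJ)/def2-SVP in the gas phase by 5.4 kcal/mol, from 17.5 kcal/mol to 12.1 kcal/mol. In this calculation, the E-alkene path is favoured over the Z-alkene path, of the paths computed.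

What separates the two transition states? Back to the bond to the methylene carbon, with both paths in one view: the share of its change in bond order that C4-N2 has made at the Z-alkene transition state, 39%, is larger than that at the E-alkene transition state, 33%. For the other breaking bond and for the four atoms of the two breaking bonds, the two paths are about the same in the share of its change in bond order that C9-N8 has made, the charge on C9, the charge on C4, the charge on N2 and the charge on N8, all at the transition state.

Both paths end at a diene and a nitrogen molecule, and those end points can be compared as well. The reaction energy in electronic energy between the separate, relaxed molecules of the two sides at ωB97M-V/def2-TZVP//B3LYP-D3(BJ)/def2-SVP in the gas phase on the E-alkene path, -35.6 kcal/mol, is lower than that on the Z-alkene path, -33.4 kcal/mol. One more comparison remains, with the method behind the optimised structures. The barrier in electronic energy above the reactant at its lowest located minimum at B3LYP-D3(BJ)/def2-SVP in the gas phase on the E-alkene path, 8.8 kcal/mol, is lower than that on the Z-alkene path, 13.7 kcal/mol.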